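`[NH:6]=[CH2:4].C#[C:8][CH:7](C)[NH2:3]`

Look at the ring of atoms in which the bonds change: at the saddle point the six reacting atoms C4, C8, C7, N3, H3 and N6 form a ring, in the reaction `[NH:6]=[CH2:4].C#[C:8][CH:7](C)[NH2:3]>>[H]/[N:3]=[CH:7]\C.C#[C:8][CH2:4][NH2:6]`.

Sorted by what happens to the bonds, this step stands with steps that start from two molecules, from a public data set, recomputed at one level, in which likewise a carbon-carbon bond forms, a hydrogen-nitrogen bond forms, a carbon-carbon bond breaks, a hydrogen-nitrogen bond breaks, a carbon-nitrogen single bond becomes a double bond and a carbon-nitrogen double bond becomes a single bond. For the class it counts which bonds change and which of them share an atom, nothing else in the molecules; no member has more than 10 non-hydrogen atoms.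

What are the two molecules? One is methanimine: C4 is a methylene carbon, double-bonded to N6, and N6 bears one hydrogen. The other is an amine on a chain of four carbons with a triple bond at its end. Its C7 carries a methyl group, one hydrogen, the nitrogen N3 and the ethynyl group, whose inner carbon is C8. N3 carries two hydrogens, and H3 is one of them.

What happens to these atoms? C8-C7 breaks and C4-C8 forms. H3-N3 breaks and N6-H3 forms. C7-N3 rises to a double bond, and C4-N6 drops to a single bond.

What do you have at the end? Two new molecules. One is ethanimine, with its new double bond C7-N3: C7 bears the methyl group and one hydrogen, and N3 bears one hydrogen. The other is propargylamine, with its new bond C4-C8: C4 is a methylene carbon between the ethynyl group and N6, and N6 bears two hydrogens, the former H3 among them.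

In this class two molecules meet at the saddle point; level, geometries and harmonic frequencies: B3LYP-D3(BJ)/def2-SVP; ideal gases, 298.15 K, 1 atm each; barriers count from the separated molecules. To the electronic barrier are added the changes in zero-point energy and thermal enthalpy and the entropy term, which is minus the temperature times the change in entropy. This step's barrier: 38.9 kcal/mol in electronic energy, 49.3 kcal/mol in free energy; the correction is +10.4 kcal/mol. At the saddle point the two partners travel and tumble as one body; the free motion that is lost shows in the entropy term, +13.0 kcal/mol by itself. Four in five of 91 counted steps of the class show a correction from +8.4 kcal/mol to +11.7 kcal/mol, median +10.5 kcal/mol; this step's correction lies inside that range. The rule to carry over: electronic barrier plus 10.5 kcal/mol gives the barrier in free energy, within 2.1 kcal/mol for at least four in five counted steps. Checked on this step itself: 49.4 kcal/mol from the rule, 49.3 kcal/mol from the calculation, a distance of 0.1 kcal/mol, inside the margin. This step's electronic barrier is better taken from ωB97M-V/def2-TZVP, which on the same geometries gives 53.3 kcal/mol.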